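Two bonds concern you in `FC(F)CC[S@@H+:8][SiH2-:1]>>FC(F)CC[S:8][SiH3:1]`: Si1-H8 has to form and S8-H8 has to break. The step drawn here, read from left to right, is a shift of a hydrogen from sulfur to silicon in the Lewis adduct of a silylene with a single thiol molecule, the second half of the insertion into the S-H bond, computed in the gas phase. Read the left side with me. S8 carries the formal plus charge, the hydrogen H8 and a chain of three carbons whose terminal carbon bears two fluorines. Si1 carries the formal minus charge and two hydrogens of its own, and it is bonded to S8. Where does H8 go? It moves onto the neighbouring atom, and on the right both formal charges are gone and silicon holds three hydrogens. The chain and the two original hydrogens on silicon keep their bonds as drawn.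

Three things are open. How high is the barrier of this shift? From which starting point is it counted? And how far does the number move when you alter the level or the medium? One saddle point can carry several correct barriers, so let us fix our terms. For this text, the level is ωB97M-V/def2-TZVP//B3LYP-D3(BJ)/def2-SVP in the gas phase, the energies are given in electronic energy and a barrier is counted from the reactant at its lowest located minimum, unless something else is named.

What does the climb come to? For this saddle point the calculation finds a barrier that comes to 18.9 kcal/mol in electronic energy above the reactant at its lowest located minimum at ωB97M-V/def2-TZVP//B3LYP-D3(BJ)/def2-SVP in the gas phase. Now the starting point. The path has a minimum at its reactant end, and you can count from there too: that zero gives a barrier that comes to 17.4 kcal/mol in electronic energy above the minimum at the reactant end of the path at ωB97M-V/def2-TZVP//B3LYP-D3(BJ)/def2-SVP in the gas phase.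

What about the method, with the geometries held fixed? The barrier in electronic energy above the reactant at its lowest located minimum in the gas phase, always with the saddle point and the minima on both sides as optimised at B3LYP-D3(BJ)/def2-SVP, comes to 15.1 kcal/mol at B3LYP-D3(BJ)/def2-SVP, 17.4 kcal/mol at B3LYP-D3(BJ)/6-31G(d), 16.6 kcal/mol at B3LYP-D3(BJ)/def2-TZVP, 16.5 kcal/mol at M06-2X/6-311+G(d,p) and 18.9 kcal/mol at ωB97M-V/def2-TZVP. Take each one against the level of the geometry. Keep the functional and change the basis set: going from B3LYP-D3(BJ)/def2-SVP to B3LYP-D3(BJ)/6-31G(d)//B3LYP-D3(BJ)/def2-SVP, in electronic energy in the gas phase, raises the barrier, counted from the reactant at its lowest located minimum, by 2.3 kcal/mol. Now a second basis set under the same functional: going from B3LYP-D3(BJ)/def2-SVP to B3LYP-D3(BJ)/def2-TZVP//B3LYP-D3(BJ)/def2-SVP, in electronic energy in the gas phase, raises the barrier, counted from the reactant at its lowest located minimum, by 1.5 kcal/mol. Change functional and basis set at once: going from B3LYP-D3(BJ)/def2-SVP to M06-2X/6-311+G(d,p)//B3LYP-D3(BJ)/def2-SVP, in electronic energy in the gas phase, raises the barrier, counted from the reactant at its lowest located minimum, by 1.4 kcal/mol.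

Last, surround the molecule with a continuum. Take the polar solvent with its two models: the barrier, counted from the reactant at its lowest located minimum, rises by 4.7 kcal/mol on the way from the gas phase into a conductor-like polarizable continuum model of acetonitrile, at B3LYP-D3(BJ)/def2-SVP, in electronic energy, and the barrier, counted from the reactant at its lowest located minimum, rises by 4.2 kcal/mol on the way from the gas phase into the SMD (solvation model based on density) continuum model of acetonitrile, at B3LYP-D3(BJ)/def2-SVP, in electronic energy. The other solvent gets the same two models: the barrier, counted from the reactant at its lowest located minimum, rises by 2.5 kcal/mol on the way from the gas phase into a conductor-like polarizable continuum model of toluene, at B3LYP-D3(BJ)/def2-SVP, in electronic energy, and the barrier, counted from the reactant at its lowest located minimum, rises by 1.7 kcal/mol on the way from the gas phase into the SMD (solvation model based on density) continuum model of toluene, at B3LYP-D3(BJ)/def2-SVP, in electronic energy.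

Where does the step lead? The step shows a reaction energy of -44.9 kcal/mol in electronic energy between the minima at the two ends of the path at B3LYP-D3(BJ)/def2-SVP in the gas phase. The path closes with a reaction energy of -46.4 kcal/mol in electronic energy between the minima at the two ends of the path at ωB97M-V/def2-TZVP//B3LYP-D3(BJ)/def2-SVP in the gas phase.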